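`Fc1cccc(/[N:3]=[CH:1]/[C:4]2=[C:9]([CH3:8])CCC2)c1>>Fc1cccc([NH:3]/[CH:1]=[C:4]2/CCC[C:9]2=[CH2:8])c1`

`C1CC(/[N:3]=[CH:1]/[C:4]2=[C:9]([CH3:8])CCC2)C1>>C1CC([NH:3]/[CH:1]=[C:4]2/CCC[C:9]2=[CH2:8])C1`

One class holds both reactions shown: taken from left to right as drawn, either one is a [1,5] sigmatropic shift of hydrogen from a methyl group, cis to the imine carbon and facing the lone pair of nitrogen, to the nitrogen of a 1-azadiene, giving a dienamine.

The single change between the two structures is the group on N3: a benzene ring bearing fluorine in the 3-fluorophenyl member, a four-membered carbon ring in the cyclobutyl member. On the left-hand side of each reaction stands an imine. Its carbon, C1, is joined through C4 to a five-membered carbon ring, and that ring has a double bond between C4 and C9. C9 carries the methyl carbon C8, which holds H8. On the right-hand side stands the dienamine, with the former H8 on N3 and C8 as a methylene end on the ring.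

For both members alike, the H8-N3 bond forms and the H8-C8 bond breaks. C8-C9 rises to a double bond, and C4-C1 rises to a double bond. C9-C4 drops to a single bond, and C1-N3 drops to a single bond.

On both sides of both reactions, the changed group is bonded directly to N3, an atom whose bonds change. In the cyclobutyl member, a ring carbon is the atom attached to N3. In the 3-fluorophenyl member, a ring carbon is also attached to N3, and the fluorine stands meta to that carbon, further off from the atoms whose bonds change.

The same structures, those optimised in the gas phase, are used in both media; the four reaction energies are electronic energies, computed at B3LYP-D3(BJ)/def2-SVP; either member's reaction energy is a difference between the reactant and the product, each at its lowest located minimum: right-hand side less left-hand side; reaction energies are ranked with their signs, the more negative being the lower, and not ranked at 1.0 kcal/mol or less apart.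

The 3-fluorophenyl member's reaction energy in the gas phase amounts to 4.6 kcal/mol, the cyclobutyl member's to 6.7 kcal/mol, so that the 3-fluorophenyl member lies 2.1 kcal/mol lower.

For the reaction energy in a conductor-like polarizable continuum model of acetonitrile the calculation returns 4.6 kcal/mol for the 3-fluorophenyl member and 6.4 kcal/mol for the cyclobutyl member: a difference of 1.8 kcal/mol, and the 3-fluorophenyl member lies lower.

The cyclobutyl member's reaction energy less the 3-fluorophenyl member's equals the energy of an exchange on paper, in which the cyclobutyl member's reaction runs forwards and the 3-fluorophenyl member's backwards.

From the gas phase to the conductor-like model of acetonitrile, 0.0 kcal/mol is the shift of the 3-fluorophenyl member's reaction energy and -0.3 kcal/mol that of the cyclobutyl member's; with its sign, the difference is +2.1 kcal/mol before and +1.8 kcal/mol after the change, 0.3 kcal/mol apart.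

From 120 reactions of this class 146 pairs were formed and counted: this change of medium shifts a reaction energy by 0.7 kcal/mol and the difference within a pair by 0.9 kcal/mol, median sizes; in eight pairs out of ten the difference changes by at most 1.9 kcal/mol; 95 pairs can be ranked in the gas phase, and in the conductor-like model of acetonitrile the ranking is unchanged in 87, reversed in none and lost, as too close, in 8; this pair was itself counted for the class.

If a further pair from the class is to be judged, no correction is applied: the difference in the gas phase is taken over in the conductor-like model of acetonitrile, and eight times out of ten that misses by 1.9 kcal/mol or less; in 87 of the 95 ranked pairs the lower member stays the same; single reaction energies are shifted no more than differences in this class: 0.7 kcal/mol against 0.9 kcal/mol in the median; the 1.9 kcal/mol reflects how the differences scatter, not how accurate the continuum model is.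

The rule, applied to this pair, misses by 0.3 kcal/mol, within the 1.9 kcal/mol allowed; in the gas phase as in the conductor-like model of acetonitrile, the lower reaction energy belongs to the 3-fluorophenyl member.

How often such an estimate holds was counted on some computed cases of the class; for further cases it may hold less often.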